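`C=C[C:3](C(=O)OC)=[N+:8]=[N-:2].c1cc(C[C:4]#[CH:9])co1`

The diazo carbon C3 of `C=C[C:3](C(=O)OC)=[N+:8]=[N-:2]` carries a vinyl group and an ester group, and it is bonded to N8, with N2 at the end of the chain. In `c1cc(C[C:4]#[CH:9])co1`, the alkyne carbon C9 bears a hydrogen, while C4 bears a methylene group that leads to a furan ring. The step as drawn is `C=C[C:3](C(=O)OC)=[N+:8]=[N-:2].c1cc(C[C:4]#[CH:9])co1>>C=C[C@@:3]1(C(=O)OC)[N:8]=[N:2][CH:9]=[C:4]1Cc1ccoc1`.

The step drawn here, read from left to right, is a 1,3-dipolar cycloaddition of a diazo compound to an alkyne.

Which bonds must change? C3-C4 forms and N2-C9 forms, so a ring of five atoms closes. C3-N8 drops to a single bond, C4-C9 drops to a double bond, and C3 ends up bonded to four different groups.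

What would one predict from these structures alone? The forecaster reasoned that C3 would give up part of its conjugation as it turned tetrahedral. It expected the ester and vinyl groups to come near the group on C4. Both costs should push the barrier somewhat above that of a plain diazo ester with a terminal alkyne. The forecaster judged diazo compounds to be high in energy. It expected two new sigma bonds in exchange for a carbon-carbon and a carbon-nitrogen pi bond to make the step strongly downhill.

How high is the climb? The setting, unless another is named: electronic energy, ωB97M-V/def2-TZVP//B3LYP-D3(BJ)/def2-SVP, the gas phase, with a barrier measured from the separated molecules. The calculation gives a barrier of 20.2 kcal/mol at ωB97M-V/def2-TZVP//B3LYP-D3(BJ)/def2-SVP in the gas phase, in electronic energy, above the separated molecules. The blind forecast of 21.0 kcal/mol for the barrier in electronic energy above the separated molecules at ωB97M-V/def2-TZVP//B3LYP-D3(BJ)/def2-SVP in the gas phase turned out 0.8 kcal/mol too high, which counts as a hit.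

What happens to that figure when the kind of energy changes? Vibrations enter with a barrier of 21.1 kcal/mol at ωB97M-V/def2-TZVP//B3LYP-D3(BJ)/def2-SVP in the gas phase, in electronic energy with zero-point energy, above the separated molecules, and next to it stands a barrier of 20.7 kcal/mol at ωB97M-V/def2-TZVP//B3LYP-D3(BJ)/def2-SVP in the gas phase, in enthalpy, above the separated molecules. Free energy comes in as a barrier of 33.8 kcal/mol at ωB97M-V/def2-TZVP//B3LYP-D3(BJ)/def2-SVP in the gas phase, in free energy (harmonic, 1 atm), above the separated molecules. The other standard state gives a barrier of 31.9 kcal/mol at ωB97M-V/def2-TZVP//B3LYP-D3(BJ)/def2-SVP in the gas phase, in free energy (harmonic, 1 M), above the separated molecules.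

The treatment of low modes after Grimme places each vibration's entropy between that of a harmonic oscillator and that of a free rotor, closer to the rotor the softer the vibration, while zero-point energy and enthalpy stay harmonic. This treatment yields a barrier of 35.3 kcal/mol at ωB97M-V/def2-TZVP//B3LYP-D3(BJ)/def2-SVP in the gas phase, in free energy (low modes after Grimme, 1 atm), above the separated molecules. With the other standard state, the saddle point stands at a barrier of 33.4 kcal/mol at ωB97M-V/def2-TZVP//B3LYP-D3(BJ)/def2-SVP in the gas phase, in free energy (low modes after Grimme, 1 M), above the separated molecules.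

And when the method changes on fixed structures? Keeping the structures of the saddle point and of the minima on both sides as B3LYP-D3(BJ)/def2-SVP gave them, the barrier in electronic energy above the separated molecules in the gas phase is 14.6 kcal/mol at B3LYP-D3(BJ)/def2-SVP, 18.7 kcal/mol at B3LYP-D3(BJ)/def2-TZVP, 20.6 kcal/mol at ωB97X-D/6-311+G(d,p), 18.7 kcal/mol at ωB97X-D/def2-SVP and 20.2 kcal/mol at ωB97M-V/def2-TZVP. Against the geometry's own level, the comparison runs pair by pair. From B3LYP-D3(BJ)/def2-SVP to B3LYP-D3(BJ)/def2-TZVP//B3LYP-D3(BJ)/def2-SVP the barrier, counted from the separated molecules, rises by 4.1 kcal/mol; both barriers are in electronic energy in the gas phase. From B3LYP-D3(BJ)/def2-SVP to ωB97X-D/def2-SVP//B3LYP-D3(BJ)/def2-SVP the barrier, counted from the separated molecules, rises by 4.1 kcal/mol; both barriers are in electronic energy in the gas phase. From B3LYP-D3(BJ)/def2-SVP to ωB97X-D/6-311+G(d,p)//B3LYP-D3(BJ)/def2-SVP the barrier, counted from the separated molecules, rises by 6.0 kcal/mol; both barriers are in electronic energy in the gas phase.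

What does a continuum solvent do? Going from the gas phase to a conductor-like polarizable continuum model of acetonitrile at B3LYP-D3(BJ)/def2-SVP, in electronic energy, raises the barrier, counted from the separated molecules, by 2.5 kcal/mol. The second acetonitrile model comes next: going from the gas phase to the SMD (solvation model based on density) continuum model of acetonitrile at B3LYP-D3(BJ)/def2-SVP, in electronic energy, raises the barrier, counted from the separated molecules, by 2.1 kcal/mol. Toluene is then the other medium. Going from the gas phase to a conductor-like polarizable continuum model of toluene at B3LYP-D3(BJ)/def2-SVP, in electronic energy, raises the barrier, counted from the separated molecules, by 1.4 kcal/mol. The second toluene model completes the set: going from the gas phase to the SMD (solvation model based on density) continuum model of toluene at B3LYP-D3(BJ)/def2-SVP, in electronic energy, raises the barrier, counted from the separated molecules, by 1.4 kcal/mol.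

Where does the step lead? The blind forecast of -38.0 kcal/mol for the reaction energy in electronic energy between the separate, relaxed molecules of the two sides at ωB97M-V/def2-TZVP//B3LYP-D3(BJ)/def2-SVP in the gas phase turned out 6.7 kcal/mol too high. The step has a -44.7 kcal/mol reaction energy at ωB97M-V/def2-TZVP//B3LYP-D3(BJ)/def2-SVP in the gas phase, in electronic energy, between the separate, relaxed molecules of the two sides. The path holds a -35.3 kcal/mol reaction energy at ωB97M-V/def2-TZVP//B3LYP-D3(BJ)/def2-SVP in the gas phase, in electronic energy, between the minima at the two ends of the path. It also holds a -30.3 kcal/mol reaction energy at B3LYP-D3(BJ)/def2-SVP in the gas phase, in electronic energy, between the minima at the two ends of the path.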